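The forecaster could see the two drawn molecules, the list of bonds that change, and the method that would be applied. It could see no length, no bond order and no energy from the calculation.

What is there to read off the drawings? Partner A is `[O-:8][N+:1]#[C:2]C(F)(F)F`, which bears N1, C2 and O8, and partner B is `[CH2:4]=[C:5](CC)C(=O)OC`, which bears C4 and C5. In partner A a trifluoromethyl group sits on C2, and the chain runs from C2 through N1 to O8, with a formal positive charge on nitrogen and a formal negative charge on oxygen. In partner B the methylene carbon C4 is doubly bonded to C5, which carries an ethyl group and a methyl ester group. The whole change is `FC(F)(F)[C:2]#[N+:1][O-:8].CC[C:5](C(=O)OC)=[CH2:4]>>CC[C@:5]1(C(=O)OC)[O:8][N:1]=[C:2](C(F)(F)F)[CH2:4]1`. C2-C4 forms and O8-C5 forms, so a ring closes. The product ring has five members as drawn.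

Which of the two contacts would be the tighter one? The forecaster reasoned that the open methylene end would be reached readily by the carbon end of the dipole. It expected the oxygen to stay further from the carbon that bears two substituents and is becoming quaternary. The forecaster thought that the forming carbon-oxygen bond would also be the weaker and more ionic of the two, which should keep that distance long.

How high would the climb be? The forecaster argued that the trifluoromethyl group should bring down the empty orbital of the dipole. It reasoned that the ester would at the same time drain the alkene, so that the electronic match would be only moderate. The forecaster expected a further cost in free energy from joining two molecules into one.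

Where on the path would the saddle point lie? The forecaster pictured both new bonds as still long and the dipole as only slightly bent, and it expected an early, reactant-like transition state.

Now the calculation, beginning with geometry. The reacting atoms form a ring of five atoms at the saddle point, with the ester carbonyl group s-cis to the reacting C4-C5 double bond. The optimised structure has a C2-C4 distance of 2.18 Å at the transition state. On this carbon-carbon contact, the forecast of 2.17 Å for C2-C4 came out 0.01 Å too short, which counts as a hit. For scale, the path ends with a C2-C4 distance of 1.50 Å at the product end of the path.

The other contact is the one from oxygen to the substituted carbon. Here the saddle point shows an O8-C5 distance of 2.58 Å at the transition state. The forecast of 2.48 Å for O8-C5 came out 0.10 Å too short, which counts as a hit. In the finished ring the calculation finds an O8-C5 distance of 1.48 Å at the product end of the path.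

How far have the bonds come, counted by bond order? A word on definitions: the bond orders are of Wiberg's kind, in the IAO basis and the charges are IAO charges, at B3LYP-D3(BJ)/def2-SVP. By that count C2-C4 has covered 28% of the way to its product bond order at the transition state, and O8-C5 has covered 16% of the way to its product bond order. Over the pair, on average the two forming bonds stand at 22% of their change in bond order. As to the position of the saddle point, the blind forecast that the transition state would be early holds: the saddle point is early.

What do the frontier orbitals say about the pairing of the two molecules? Between the two possible pairings, the gap from the HOMO of partner A to the LUMO of partner B at B3LYP-D3(BJ)/def2-SVP, 7.1 eV, is larger than the gap from the HOMO of partner B to the LUMO of partner A at B3LYP-D3(BJ)/def2-SVP, 6.3 eV. In charge, partner A has taken up 0.04 e of charge at the transition state.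

What does the ring closure give back, and what does it cost? The convention comes before the energies: the level is ωB97M-V/def2-TZVP//B3LYP-D3(BJ)/def2-SVP in the gas phase and the energies are given in free energy (low modes after Grimme, 1 atm), unless something else is named; a barrier is counted from the separated molecules. The closure comes with a -38.3 kcal/mol reaction energy in free energy (low modes after Grimme, 1 atm) between the separate, relaxed molecules of the two sides at ωB97M-V/def2-TZVP//B3LYP-D3(BJ)/def2-SVP in the gas phase. To get there the pair has to pass a barrier in free energy (low modes after Grimme, 1 atm) above the separated molecules at ωB97M-V/def2-TZVP//B3LYP-D3(BJ)/def2-SVP in the gas phase that comes to 22.5 kcal/mol. For that height, the blind forecast of 22.5 kcal/mol for the barrier in free energy (low modes after Grimme, 1 atm) above the separated molecules at ωB97M-V/def2-TZVP//B3LYP-D3(BJ)/def2-SVP in the gas phase came out exactly right, which counts as a hit.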